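`CC(C)C[S@@:1](=[O:6])[S:7][CH2:4]c1ccccc1`

A student asks: when someone quotes the barrier of this step, which number do they mean?

Start with what sits around the reacting atoms. S1 carries an isobutyl group and the oxygen O6, and it is joined to S7. S7 is joined to C4, a benzylic carbon that bears a phenyl ring and the hydrogen H4. Drawn out, the step is `CC(C)C[S@@:1](=[O:6])[S:7][CH2:4]c1ccccc1>>CC(C)C[S:1][OH:6].c1ccc([CH:4]=[S:7])cc1`.

As drawn, from left to right, this step is a syn elimination of a thiosulfinate over five centres, giving a thiocarbonyl compound and a sulfenic acid.

H4-O6 forms, while H4-C4 and S7-S1 break. C4-S7 rises to a double bond and S1-O6 drops to a single bond. At the transition state the reacting atoms form a ring of five atoms.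

The forecaster reasoned that a sulfur-sulfur bond and a benzylic carbon-hydrogen bond would break while only an oxygen-hydrogen bond and a weak carbon-sulfur pi bond would be gained. It expected an uphill step on electronic energy. The forecaster judged that the thiocarbonyl product would be a high-energy species even with its conjugation. It expected the barrier to lie well above the reaction energy since two sigma bonds would partly break at once. It reasoned that the weak sulfur-sulfur bond and the benzylic position should keep the barrier down.

Now to your question: one saddle point carries several numbers, each correct for its own kind of energy and its own zero. One convention comes first: unless something else is named, barriers are counted from the reactant at its lowest located minimum and given in electronic energy, in the gas phase, at ωB97M-V/def2-TZVP//B3LYP-D3(BJ)/def2-SVP.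

For the step as drawn, the calculation gives a barrier that comes to 27.4 kcal/mol in electronic energy above the reactant at its lowest located minimum at ωB97M-V/def2-TZVP//B3LYP-D3(BJ)/def2-SVP in the gas phase. On the height of the climb, the blind forecast of 28.0 kcal/mol for the barrier in electronic energy above the reactant at its lowest located minimum at ωB97M-V/def2-TZVP//B3LYP-D3(BJ)/def2-SVP in the gas phase came out 0.6 kcal/mol too high, which counts as a hit.

Now take the kinds of energy one at a time. Zero-point vibrations enter next, and with them the step shows a barrier that comes to 23.7 kcal/mol in electronic energy with zero-point energy above the reactant at its lowest located minimum at ωB97M-V/def2-TZVP//B3LYP-D3(BJ)/def2-SVP in the gas phase.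

The enthalpy of activation is the enthalpy difference between the saddle point and the reactant, which adds thermal and pressure-volume terms to the vibrational energy. For this quantity the step has a barrier that comes to 23.5 kcal/mol in enthalpy above the reactant at its lowest located minimum at ωB97M-V/def2-TZVP//B3LYP-D3(BJ)/def2-SVP in the gas phase.

Free energy comes next, as a barrier that comes to 23.4 kcal/mol in free energy (harmonic, 1 atm) above the reactant at its lowest located minimum at ωB97M-V/def2-TZVP//B3LYP-D3(BJ)/def2-SVP in the gas phase. Written as a shift, at B3LYP-D3(BJ)/def2-SVP in the gas phase, free energy (harmonic, 1 atm) in place of electronic energy lowers the barrier, counted from the reactant at its lowest located minimum, by 4.0 kcal/mol. A separate treatment of the low modes yields a barrier that comes to 23.7 kcal/mol in free energy (low modes after Grimme, 1 atm) above the reactant at its lowest located minimum at ωB97M-V/def2-TZVP//B3LYP-D3(BJ)/def2-SVP in the gas phase.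

The standard state is the last choice, and it gives a barrier that comes to 23.4 kcal/mol in free energy (harmonic, 1 M) above the reactant at its lowest located minimum at ωB97M-V/def2-TZVP//B3LYP-D3(BJ)/def2-SVP in the gas phase. With the low modes treated the other way, the entry is a barrier that comes to 23.7 kcal/mol in free energy (low modes after Grimme, 1 M) above the reactant at its lowest located minimum at ωB97M-V/def2-TZVP//B3LYP-D3(BJ)/def2-SVP in the gas phase.

Where does the count begin? From the second zero, the step shows a barrier that comes to 25.2 kcal/mol in electronic energy above the minimum at the reactant end of the path at ωB97M-V/def2-TZVP//B3LYP-D3(BJ)/def2-SVP in the gas phase.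

Where does the step lead? The step ends at a 13.8 kcal/mol reaction energy in electronic energy between the minima at the two ends of the path at ωB97M-V/def2-TZVP//B3LYP-D3(BJ)/def2-SVP in the gas phase. The path has a 2.8 kcal/mol reaction energy in electronic energy between the minima at the two ends of the path at B3LYP-D3(BJ)/def2-SVP in the gas phase. The step reaches a 19.8 kcal/mol reaction energy in electronic energy between the separate, relaxed molecules of the two sides at ωB97M-V/def2-TZVP//B3LYP-D3(BJ)/def2-SVP in the gas phase. The blind forecast of 15.0 kcal/mol for the reaction energy in electronic energy between the separate, relaxed molecules of the two sides at ωB97M-V/def2-TZVP//B3LYP-D3(BJ)/def2-SVP in the gas phase came out 4.8 kcal/mol too low.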